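`Fc1ccccc1[C:7]#[N+:8][S-:1].CS[C:6]#[C:4]C>>CS[c:6]1[c:7](-c2ccccc2F)[n:8][s:1][c:4]1C`

`Fc1ccccc1[C:7]#[N+:8][S-:1].C[C:4]#[C:6]CO>>C[c:4]1[s:1][n:8][c:7](-c2ccccc2F)[c:6]1CO`

Taken from left to right as drawn, the one reaction is a 1,3-dipolar cycloaddition of a nitrile sulfide to an alkyne and so is the other.

One group is swapped between the two: on the alkyne carbon C6, the methylthio member carries a methylthio group and the hydroxymethyl member a hydroxymethyl group. In the methylthio member, the sulfur of that group, a different atom from S1, is bonded straight to C6. In the hydroxymethyl member, a methylene carbon is bonded to C6, and the oxygen stands one atom along from it.

On the left-hand side of each reaction stand two molecules: the nitrile sulfide, with its chain of C7, N8 and S1 and a fluorophenyl ring on C7, and the alkyne, whose triple bond joins C6 to C4, with a methyl group on C4. On the right-hand side stands one molecule, built around a five-membered ring of one nitrogen, one sulfur and three carbons.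

In both reactions two bonds form, C7-C6 and S1-C4, and the ring runs S1, N8, C7, C6, C4 and back to S1. No bond is gone outright as drawn: C7-N8 and C6-C4, triple on the left-hand side, are ring bonds on the right-hand side. The formal charges on N8 and S1 are gone.

The changed group sits on C6 on both sides, an atom whose bonds change: on the left-hand side at one end of the triple bond, on the right-hand side on a ring carbon that holds the new bond C7-C6 and stands next to C4.

The structures of reactants and products were optimised once, at B3LYP-D3(BJ)/def2-SVP, and both levels use them; neither the kind of energy nor the medium changes: each number is an electronic reaction energy in the gas phase; right-hand side less left-hand side, taken between the separate, relaxed molecules of the two sides: that is either member's reaction energy; reaction energies are ranked with their signs, the more negative being the lower, and not ranked at 1.0 kcal/mol or less apart. The methylthio member has a reaction energy of -77.7 kcal/mol at B3LYP-D3(BJ)/def2-SVP, the hydroxymethyl member one of -80.4 kcal/mol; the two differ by 2.7 kcal/mol, with the hydroxymethyl member the lower. The reaction energies at ωB97M-V/def2-TZVP are -85.1 kcal/mol (the methylthio member) and -87.2 kcal/mol (the hydroxymethyl member); the difference comes to 2.1 kcal/mol, and the lower value belongs to the hydroxymethyl member. The difference, the hydroxymethyl member's reaction energy less the methylthio member's, is itself a reaction energy: that of a formal exchange, the hydroxymethyl member's reaction run forwards and the methylthio member's run backwards. The shifts from B3LYP-D3(BJ)/def2-SVP to ωB97M-V/def2-TZVP are -7.4 kcal/mol (the methylthio member) and -6.8 kcal/mol (the hydroxymethyl member); the difference between the two changes by 0.6 kcal/mol, from -2.7 kcal/mol to -2.1 kcal/mol. The count for this class covers 363 pairs built from 281 reactions: a reaction energy shifts by 6.6 kcal/mol in the median, a difference by 0.5 kcal/mol (sizes only); eight in ten differences change by 1.1 kcal/mol at most; 186 pairs can be ranked at B3LYP-D3(BJ)/def2-SVP, and at ωB97M-V/def2-TZVP the ranking is unchanged in 164, reversed in 6 and lost, as too close, in 16; this pair was itself counted. Given a further pair from this class, estimate the difference at ωB97M-V/def2-TZVP by the one at B3LYP-D3(BJ)/def2-SVP; eight times out of ten the two lie within 1.1 kcal/mol; in 164 of the 186 ranked pairs the lower member stays the same; one reaction energy alone shifts by 6.6 kcal/mol in the median, at least double the 0.5 kcal/mol of a difference; the counts compare one setting with the other and give no verdict on either level. For this pair the rule is off by 0.6 kcal/mol, a miss within the 1.1 kcal/mol that covers eight pairs in ten; the hydroxymethyl member stays the lower member, at B3LYP-D3(BJ)/def2-SVP and at ωB97M-V/def2-TZVP.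

How often such an estimate holds was counted on some computed cases of the class; for further cases it may hold less often.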